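How high is the climb to this one new carbon-carbon bond? I write the reaction down before anything else: `O(C)c1c(cc([C:3](c2cc(C)nc(C)c2)=[CH2:5])cc1)O.C1C[CH:4]CCC1>>c1(nc(cc(c1)[C:3]([CH2:5][CH:4]1CCCCC1)c1cc(c(cc1)OC)O)C)C`.

Now I read the structures. C4 is the radical carbon of the cyclohexyl radical, in a ring of six carbons, and it carries one hydrogen. C5 is a terminal methylene, doubly bonded to C3. C3 has no hydrogen. It carries two rings: a pyridine ring with two methyl groups, and a benzene ring with a methoxy and a hydroxy group.

The drawing shows an addition of a carbon radical to the methylene end of a vinyl arene.

I count the changes. One bond forms, C5-C4. Nothing breaks. C5-C3 becomes single. In the product, C3 is the radical carbon, flanked by both rings.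

That leaves me with two questions about the transition state. How far apart are C5 and C4 there? And does C5-C3 look like the double bond of the substrate or the single bond of the product?

I take the new bond now. The computation finds C5-C4 of length 2.37 Å in the transition structure, and C5-C4 measuring 1.55 Å at the path's product end.

Next comes the old double bond. I line up its three values: C5-C3 measuring 1.33 Å at the start of the path, C5-C3 measuring 1.36 Å at the transition state and C5-C3 measuring 1.50 Å at the end of the path.

Those are the geometries, so I turn to the energies. Here the zero is the complex of both partners, with gas-phase electronic energy. The coordinates and energies come from a neural network potential, OrbMol v2.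

How high is the climb, then? This step has a barrier that comes to 4.6 kcal/mol. The start is one located arrangement of the partners, in one conformer, which need not be the lowest.

And where does it finish? I write down the last number: a -32.1 kcal/mol reaction energy from one end of the path to the other. The potential was trained to match ωB97M-V/def2-TZVPD.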